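Let us put on the board what the forecaster could see, and what stayed hidden. It saw the two reactants, `C=[C:3](N)[NH2:8]` and `O[N:4]=[O:2]`, and the single product `C=[C:3](N)[O:2][N:4](O)[NH2:8]`. It was told which bonds change, and it was told the method and the medium. No energy, no length and no bond order was in front of it.

We read the drawings ourselves. C3 carries the amino nitrogen N8, a second amino group and a double bond to a terminal methylene carbon. N4 carries a hydroxyl group and is drawn with a double bond to O2. In the product N8 is bonded to N4, and O2 is bonded to C3. N4-N8 forms, C3-O2 forms, and C3-N8 breaks. N4-O2 drops to a single bond. The four reacting atoms C3, N8, N4 and O2 make a ring of four at the transition state.

Now the forecaster's argument. The forecaster reasoned that a four-centre exchange should be costly, because a strong sigma bond would have to stretch before the new bonds pay anything back. It thought the overlap in a quadrilateral of four atoms would be poor. The forecaster argued that the second amino group on C3 could help somewhat by supporting positive character at that carbon. It judged that O2 would be a weak nucleophile toward this carbon. The forecaster held that the product would give up strong bonds in exchange for weaker ones, so it expected an energy cost for the step. It therefore expected a saddle point that looks like the product, with the old bond at C3 already stretched and the new bond to oxygen closing in.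

Next we look at what the calculation gives for the geometry. The saddle point shows N4-N8 at 1.46 Å and C3-O2 at 2.04 Å and C3-N8 at 2.06 Å at the transition state. To speak of how far each bond has come we need a convention: the charges are IAO charges and the bond orders are of Wiberg's kind, in the IAO basis, at B3LYP-D3(BJ)/def2-SVP on the data set's geometries. On that footing, N4-N8 stands at 87% of its change in bond order at the transition state, and C3-O2 stands at 34% of its change in bond order. For the breaking bond, C3-N8 stands at 68% of its change in bond order. Over the set, the three forming and breaking bonds have made 63% of their change in bond order on average. The calculation also gives an N4-O2 bond order of 1.28.

Now we need energies, and a convention for those as well: barriers are counted from the separate reactants, each as the data set optimised it on its own; unless something else is named they are given in electronic energy, in the gas phase, at B3LYP-D3/TZVP. The energies are the RGD1 data set's own, at B3LYP-D3/TZVP; the set assigned the saddle point to this reaction with a trained classifier and reports no path followed from it at a DFT level; bond orders and charges are ours, at B3LYP-D3(BJ)/def2-SVP on the data set's geometries. The calculation gives a barrier of 72.0 kcal/mol in electronic energy at B3LYP-D3/TZVP in the gas phase (above the separate reactants, each as the data set optimised it on its own). For the two sides against each other it gives a reaction energy of 23.5 kcal/mol in electronic energy at B3LYP-D3/TZVP in the gas phase (between the molecules of the two sides, each as the data set optimised it on its own). For the back reaction it gives a 48.5 kcal/mol reverse barrier in electronic energy at B3LYP-D3/TZVP in the gas phase (above the product as the data set optimised it on its own).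

We go through the guesses one at a time. On the look of the saddle point: the blind forecast that the transition state would be late holds: the transition state is late. On the new bond at carbon: the blind forecast of 1.90 Å for C3-O2 at the transition state came out 0.14 Å too short, which counts as a hit. On the old bond at carbon: the forecast of 2.00 Å for C3-N8 came out 0.06 Å too short, which counts as a hit. On the height: the blind forecast of 45.0 kcal/mol for the barrier in electronic energy at B3LYP-D3/TZVP in the gas phase (above the separate reactants, each as the data set optimised it on its own) came out 27.0 kcal/mol too low.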